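What could the forecaster see, and what not? It saw the reactant `C=[C:7](/[CH:8]=[N:3]/N)[NH2:5]` and the product `C=[C:7]=[CH:8][N:3](N)[NH2:5]`, the list of bonds that change, and the method that was going to be used. It saw no energy, no length and no bond order. From the drawings alone anyone can follow the step. The amino nitrogen N5 sits on C7. The bond C7-N5 breaks, and the bond N5-N3 forms. C7-C8 rises to a double bond, and C8-N3 drops to a single bond. The four reacting atoms C7, C8, N3 and N5 form a ring of four atoms at the transition state.

How did the reasoning go from there? The forecaster reasoned that the reactant is a conjugated chain stabilised by donation from the amino nitrogen. It thought the product, an allene whose nitrogen carries two further nitrogens, to be the less comfortable arrangement. The step should therefore cost energy, and the transition state was expected to lie late. The forecaster pictured the migrating nitrogen between two atoms set well apart, and it expected poor overlap at both ends. It argued that the lone pair on the migrating nitrogen could soften the cost somewhat, yet it still expected a high barrier. Both partial bonds should be long, the forecaster thought. The breaking bond was expected to be the more stretched one, and the forming bond was expected to be somewhat shorter.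

What has to be known before any of this can be weighed? The geometry of the saddle point comes before anything else. How close has N5 come to N3 there? The optimised structure has an N5-N3 distance of 1.54 Å at the transition state, to be set beside an N5-N3 distance of 1.40 Å at the product end of the path. The blind forecast of 1.92 Å for N5-N3 at the transition state was 0.38 Å too long.

And how much has the old bond let go? At the start the structure shows a C7-N5 distance of 1.38 Å at the reactant end of the path, and the saddle point shows a C7-N5 distance of 1.69 Å at the transition state. On this bond, the forecast of 2.08 Å for C7-N5 was 0.39 Å too long.

Lengths are one measure; how much bonding stands behind them is a separate question, and it needs a definition: bond orders are Wiberg bond orders in the IAO basis and charges are IAO charges, at B3LYP-D3(BJ)/def2-SVP. In these terms the calculation finds an N5-N3 bond order of 0.88 at the transition state and a C7-N5 bond order of 0.66. The two bonds that only change their order are found with a C7-C8 bond order of 1.54 and a C8-N3 bond order of 0.98. How far along is each of the two main changes? N5-N3 stands at 86% of its change in bond order, and C7-N5 stands at 44% of its change in bond order. On average the two forming and breaking bonds stand at 65% of their change in bond order. As to where the saddle point lies on the path, the blind forecast that the transition state would be late holds: the transition state is late.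

Does the migrating nitrogen keep its charge on the way? N5 carries a charge of -0.49 e on N5 at the reactant end of the path and a charge of -0.24 e on N5 at the transition state.

What remains is the height of the climb, and that needs a convention before any value is named: energies are given in electronic energy at M06-2X/def2-TZVP//B3LYP-D3(BJ)/def2-SVP in the gas phase, unless something else is named, and a barrier is counted from the minimum at the reactant end of the path. Between the two ends the computed path has a 50.6 kcal/mol reaction energy in electronic energy between the minima at the two ends of the path at M06-2X/def2-TZVP//B3LYP-D3(BJ)/def2-SVP in the gas phase. The climb itself comes out as a 99.6 kcal/mol barrier in electronic energy above the minimum at the reactant end of the path at M06-2X/def2-TZVP//B3LYP-D3(BJ)/def2-SVP in the gas phase. The blind forecast of 55.0 kcal/mol for the barrier in electronic energy above the minimum at the reactant end of the path at M06-2X/def2-TZVP//B3LYP-D3(BJ)/def2-SVP in the gas phase was 44.6 kcal/mol too low.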